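The bonds that have to be made and broken are read from the labelled reaction `C[Si](C)(C)O/[CH:5]=[CH:2]/[CH:7]=[CH2:6].N#C[C:1]#[C:9]C#N>>C[Si](C)(C)O[C@@H:5]1[CH:2]=[CH:7][CH2:6][C:1](C#N)=[C:9]1C#N`. The step drawn here, read from left to right, is a Diels-Alder reaction with an alkyne as the dienophile. Two molecules stand on the left. One is an open chain of four carbons in the sequence C5, C2, C7, C6, with a double bond C2-C5 and a double bond C6-C7 linked through the single bond C7-C2. The other is dicyanoacetylene, in which a triple bond joins C1 and C9. One molecule stands on the right: a six-membered ring of carbon atoms, running C5, C2, C7, C6, C1, C9 and back to C5. Two new single bonds close this ring: C6-C1 forms between the methylene end of the chain and one alkyne carbon, and C5-C9 forms between the oxygen-bearing end of the chain and the other alkyne carbon. No pair of atoms bonded on the left is parted on the right. C2-C5 drops to a single bond, and C6-C7 drops to a single bond. C7-C2 rises to a double bond. C1-C9 changes from a triple bond to a double bond. At the reacting atoms, C5 carries one hydrogen and a trimethylsilyloxy group, attached through oxygen, and C6 carries two hydrogens. C1 and C9 each carry one cyano group. On the product side, C5 is a stereocentre, bonded to hydrogen, oxygen, C2 and C9, and the product is drawn with one configuration there. The two levels differ in how the energy is computed, not in the structures: the geometries are those of B3LYP-D3(BJ)/def2-SVP; the comparison is of electronic energies in the gas phase; a reaction energy is the difference between the separate, relaxed molecules of the two sides. For this step the calculation gives a reaction energy of -63.1 kcal/mol at M06-2X/def2-TZVP and of -67.5 kcal/mol at ωB97M-V/def2-TZVP; the shift is -4.4 kcal/mol. Within the class, over 393 counted steps, shifts run from -4.7 kcal/mol to -2.4 kcal/mol in eight cases of ten, with a median of -3.6 kcal/mol; among those counted, this step lies inside that span. With a further step of this class in hand, take 3.6 kcal/mol off its reaction energy at M06-2X/def2-TZVP to estimate the one at ωB97M-V/def2-TZVP, with a margin of 1.2 kcal/mol, that span's farthest reach from its median; that margin is on the change of level alone. Worked on this step, -63.1 kcal/mol less 3.6 kcal/mol makes -66.7 kcal/mol, where ωB97M-V/def2-TZVP gives -67.5 kcal/mol, 0.8 kcal/mol away, inside the margin; the rule aside, 4.4 kcal/mol separates the value at M06-2X/def2-TZVP from the value at ωB97M-V/def2-TZVP.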